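`N#Cc1ccc(-c2ccc[c:6]([N:1]=[N+:3]=[N-:2])[n:7]2)cc1`

An azide group sits on C6 of a pyridine ring, and N7, the ring nitrogen, is the direct neighbour of C6; on the other side of N7 stands a carbon that bears a para-cyanophenyl group: `N#Cc1ccc(-c2ccc[c:6]([N:1]=[N+:3]=[N-:2])[n:7]2)cc1>>N#Cc1ccc(-c2ccc[c:6]3[n:1][n:3][n:2][n:7]23)cc1`. As drawn, from left to right, this step is an azide-tetrazole ring closure. Along the azide chain, N1 is the atom bonded to C6, N3 is the central atom with a formal positive charge, and N2 is the terminal atom with a formal negative charge. In the reactant, N7 has two bonds, both within the pyridine ring, and no bond to the chain. N7-N2 forms between the terminal atom of the chain and the ring nitrogen. No drawn bond breaks. C6-N1, drawn as a single bond in the reactant, gains double-bond character in the product, where it is a bond of the new ring. The product has a five-membered ring of one carbon and four nitrogens, fused to the six-membered ring of the pyridine through a shared carbon-nitrogen bond. In the product, N7 is a fusion atom with three ring bonds, to C6, to N2 and to the carbon that bears the aryl group. The product as drawn has no formal charges. A barrier is counted from the reactant at its lowest located minimum; every structure stays as optimised in the gas phase; a solvent model changes the energy alone; the barriers told here are electronic energies, all at B3LYP-D3(BJ)/def2-SVP. The barrier of this step is 21.3 kcal/mol in the gas phase, 19.9 kcal/mol in a conductor-like polarizable continuum model of acetonitrile; the shift with the change of medium is -1.4 kcal/mol. Taking the 414 counted steps of the class together, this change of medium moves the barrier by -1.2 kcal/mol in the median; -1.8 kcal/mol to -0.5 kcal/mol covers eight of ten steps; this step, itself counted, lies within that span. With a further step of the class in view, the class's rule gives that step's barrier in the conductor-like model of acetonitrile as the one in the gas phase less 1.2 kcal/mol; the margin on that is 0.7 kcal/mol, the span's greatest distance from the median; the margin is on the shift alone, not on how true the continuum model is; the margin of this class is larger than half of its median shift (0.7 kcal/mol against 1.2 kcal/mol): in eight of ten counted steps the barrier shifts the same way, by -1.8 kcal/mol at one end and -0.5 kcal/mol at the other. On the present step 21.3 kcal/mol less 1.2 kcal/mol comes out at 20.1 kcal/mol; in the conductor-like model of acetonitrile the calculation finds 19.9 kcal/mol; the gap, 0.2 kcal/mol, lies inside the margin; the barrier in the gas phase, left as it is, lies 1.4 kcal/mol from the value computed in the conductor-like model of acetonitrile.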